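Which bonds change in the step `CCO[C@H:6]1[O:4][O:9][O:1][CH2:8]1>>[O+:1]([O-:9])=[CH2:8].CCO[CH:6]=[O:4]`, and between which atoms? As drawn, C6 carries the ethoxy group and one hydrogen, and its ring neighbour C8 is a methylene carbon with two hydrogens, while O4 and O1 are the ring oxygens bonded to these two carbons. As drawn, from left to right, this step is a cycloreversion of a primary ozonide to a carbonyl oxide and a carbonyl compound. The reactant `CCO[C@@H:6]1[CH2:8][O:1][O:9][O:4]1` is a five-membered ring of two carbons and three oxygens, the oxygens in an unbroken chain. O9 is the middle oxygen of that chain. The ring opens at two places: C8-C6 breaks and O9-O4 breaks. No pair of atoms that was apart in the ring becomes bonded. C8-O1 rises to a double bond, and O4-C6 rises to a double bond. The carbonyl oxide `[O+:1]([O-:9])=[CH2:8]` holds C8, O1 and O9, with a formal positive charge on O1 and a formal negative charge on O9. The carbonyl compound `CCO[CH:6]=[O:4]` is ethyl formate, built from C6, O4 and the ethoxy group. The two levels differ in how the energy is computed, not in the structures: the geometries are those of B3LYP-D3(BJ)/def2-SVP; electronic energies in the gas phase are used throughout; reaction energies are differences between the separate, relaxed molecules of the two sides. This step's reaction energy is -9.7 kcal/mol at B3LYP-D3(BJ)/def2-SVP and -5.1 kcal/mol at ωB97M-V/def2-TZVP: a shift of +4.6 kcal/mol. Within the class, over 31 counted steps, the shift has a median of +3.5 kcal/mol, eight of ten from +2.5 kcal/mol to +4.1 kcal/mol; this step is among those counted and lies over that span. For a further step of this class, the class's rule gives that step's reaction energy at ωB97M-V/def2-TZVP as the one at B3LYP-D3(BJ)/def2-SVP plus 3.5 kcal/mol, with a margin of 1.0 kcal/mol (how far that span reaches from its median); such a margin covers the move from one level to the other and says nothing of the error left at the second. Applied to this step, the rule turns -9.7 kcal/mol into -6.2 kcal/mol (plus 3.5 kcal/mol); at ωB97M-V/def2-TZVP the calculation gives -5.1 kcal/mol; the difference, 1.1 kcal/mol, is outside the margin.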